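`CC(C)=[C:5](O)[O:7][CH:3]=[CH2:8]`

You have two bonds to settle in this step, C5-C8 to be made and C5-O7 to be broken: `CC(C)=[C:5](O)[O:7][CH:3]=[CH2:8]>>CC(C)=[C:5](O)[CH2:8][CH:3]=[O:7]`. A carbon-carbon bond forms, a carbon-oxygen bond breaks, a carbon-oxygen single bond becomes a double bond and a carbon-carbon double bond becomes a single bond: this step and the other members of its class, steps that start from one molecule, taken from a public data set and computed anew, share this pattern of bonds. In the steps of one class the same bonds change and the same ones share an atom; the members have at most 10 non-hydrogen atoms.

What is the reactant? It is one open-chain molecule, and its centre is C5. That carbon bears a hydroxyl group and O7, and it is doubly bonded to a further carbon that carries two methyl groups. O7 is an ether oxygen: its other bond runs to C3, the carbon of a vinyl group that is bonded to oxygen and bears one hydrogen. The far end of that vinyl group is C8, a methylene end with two hydrogens. Which atoms have to meet? Follow the chain C5, O7, C3, C8: the new bond joins its two ends. At the saddle point the reacting atoms form a ring of four atoms. What happens to the other two bonds? C3-O7 rises to a double bond, and C3-C8 drops to a single bond. What do you get? The product is an open chain as well, with C8 a methylene group between C5 and C3. C3 now bears one hydrogen and a doubly bonded O7, an aldehyde end, and C5 bears C8 where it bore O7.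

In this class one molecule passes through the saddle point; level, geometries and harmonic frequencies: B3LYP-D3(BJ)/def2-SVP; an ideal gas, 298.15 K, 1 atm; barriers count from the minimum at the reactant end of the path. Zero-point energy, thermal enthalpy and entropy all change on the way up; the first two changes, and minus the temperature times the third, make the electronic barrier a free energy of activation. For this step the calculation gives 68.9 kcal/mol in electronic energy and 67.1 kcal/mol in free energy: its correction is -1.8 kcal/mol. -1.8 kcal/mol is the median correction over 79 of the class's steps, and -3.5 kcal/mol to -0.3 kcal/mol holds four in five of them; the step told here lies inside that range. An estimate for a further step of the class: its electronic barrier with 1.8 kcal/mol taken off, give or take 1.7 kcal/mol; at least four counted steps in five bear that out. On this step the rule predicts 67.1 kcal/mol, the calculation finds 67.1 kcal/mol, 0.0 kcal/mol away, inside the margin.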